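Note to self, groups at the reacting atoms, as drawn in `C[Si](C)(C)C/C=[C:4]1/[CH2:6][C:8](=O)[O:5]1>>C[Si](C)(C)CC=[C:4]=[O:5].O=[C:8]=[CH2:6]`: C4 carries an exocyclic double bond to a carbon with one hydrogen and a methylene, and that methylene carries the trimethylsilyl group. C6 is a methylene with two hydrogens and nothing else on it. C8 is a carbonyl carbon with its own unlabelled oxygen. O5 is a ring oxygen with no substituent. The step drawn here, read from left to right, is a [2+2] cycloreversion of a 4-alkylidene beta-lactone to two ketenes.

The left side is one molecule, `C[Si](C)(C)C/C=[C:4]1/[CH2:6][C:8](=O)[O:5]1`, and it has one four-membered ring, made of three carbons and one oxygen. Going round it: C4 is bonded to C6, C6 to C8, C8 to O5, and O5 back to C4. All four of these ring bonds are drawn single. C4 and C8 are not bonded to each other; C6 and O5 link them.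

Two ring bonds break, and they are an opposite pair: C6-C4 breaks and C8-O5 breaks. That cuts the ring into two fragments of two ring atoms each, C4 with O5 and C6 with C8. The other two ring bonds change order: O5-C4 rises to a double bond, and C6-C8 rises to a double bond. The trimethylsilyl group, its methylene and the exocyclic double bond at C4 are drawn the same on both sides, and no bond to silicon changes. The carbonyl bond at C8 is also drawn the same on both sides.

New in `C[Si](C)(C)CC=[C:4]=[O:5]`: C4 bears two double bonds, one to O5 and one to the alkene carbon that holds the silyl-bearing methylene. New in `[CH2:6]=[C:8]=O`: C8 bears two double bonds, one to C6 and one to its carbonyl oxygen, and C6 is the end carbon with two hydrogens.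

Counted from the reactant at its lowest located minimum; in this class one molecule passes through the saddle point; all at B3LYP-D3(BJ)/def2-SVP, geometries and harmonic frequencies too, as an ideal gas at 298.15 K and 1 atm. Added here are the changes in zero-point energy and thermal enthalpy and the entropy term, which is minus the temperature times the change in entropy. In electronic energy 48.8 kcal/mol, in free energy 46.0 kcal/mol: this reaction's correction comes to -2.8 kcal/mol. The entropy term alone comes to -0.4 kcal/mol: a single molecule keeps its translation and nearly all its rotation on the way to the saddle point. 55 reactions counted for the class: a median correction of -3.2 kcal/mol, four in five between -3.7 kcal/mol and -2.8 kcal/mol; here it lies at the upper end of that range. Taking 3.2 kcal/mol off the electronic barrier of each of these reactions gave the one in free energy to within 0.5 kcal/mol in at least four cases in five: the margin to keep. What the median correction gives here, 45.6 kcal/mol, misses the computed 46.0 kcal/mol by 0.4 kcal/mol: inside the margin.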